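`CC[N+:9](=[CH2:4])[O-:8].CC[C:2]#[C:1]C(C)=O`

The ring in which the bonds change holds five atoms, C4, N9, O8, C1 and C2, and it is closed by two new bonds in the reaction `CC[N+:9](=[CH2:4])[O-:8].CC[C:2]#[C:1]C(C)=O>>CC[N:9]1[CH2:4][C:2](CC)=[C:1](C(C)=O)[O:8]1`. One reactant is a nitrone. Its carbon C4 is a methylene end, joined by a double bond to N9; N9 carries a positive formal charge and an ethyl group, and O8, singly bonded to N9, carries a negative formal charge. The other reactant is an alkyne: C1 and C2 are joined by a triple bond, C1 bears an acetyl group, and C2 bears an ethyl group. At the methylene end, C4-C2 forms, joining the nitrone carbon to the alkyne carbon with the ethyl group. At the oxygen end, O8-C1 forms, joining O8 to the alkyne carbon with the acetyl group. C4-N9 drops to a single bond, and C2-C1 drops to a double bond. In the five-membered ring of the product, N9 and O8 carry no formal charge.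

The numbers of 57 reactions of our own computing, each, as drawn, a 1,3-dipolar cycloaddition of a nitrone to an alkyne, stand together on a card (a summary in numbers, counted over reactions of one class) of this reaction's class; without exception they pair a nitrone with a disubstituted alkyne. The setting: electronic energy, ωB97M-V/def2-TZVP//B3LYP-D3(BJ)/def2-SVP, the gas phase; a barrier is measured from the separated molecules. Half of the card's barriers lie under 12.0 kcal/mol, half over it; the middle eight tenths reach from 6.5 kcal/mol to 14.5 kcal/mol. With each member left out in turn, the median of the others misses its barrier by 2.3 kcal/mol on the mean and comes within two kcal/mol for 61% of them. For this reaction, left out of the count, the card says 12.0 kcal/mol. This reaction's calculated barrier is 10.1 kcal/mol. This reaction's barrier falls inside the span of eight of ten of the card's barriers. The estimate is 1.9 kcal/mol too high; this miss is about as large as the card's mean error, 2.3 kcal/mol. At the saddle point, in eight of ten of the card's reactions C4-C2 measures between 2.07 Å and 2.28 Å; the card's estimate is 2.20 Å, the calculated length 2.03 Å; in eight of ten of the card's reactions O8-C1 measures between 2.02 Å and 2.32 Å; the card's estimate is 2.12 Å, the calculated length 2.31 Å.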